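Which bonds have to be made and broken in `C1CC1[C:2]#[N+:1][O-:4].CO[C:9]#[CH:5]>>CO[c:9]1[o:4][n:1][c:2](C2CC2)[cH:5]1`, and what stands on each side of it?

As drawn, from left to right, this step is a 1,3-dipolar cycloaddition of a nitrile oxide to an alkyne.

Two bonds have to be made. C2-C5 forms between the nitrile carbon that carries the cyclopropyl group and the alkyne carbon that carries the hydrogen. O4-C9 forms between the oxide oxygen and the alkyne carbon that carries the methoxy group. As drawn, no bond has to be broken outright: the two triple bonds each give up one bond instead. C2-N1 is a triple bond on the left and a double bond in the drawn product, and C5-C9 is likewise a triple bond on the left and a double bond in the drawn product.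

The left side holds two molecules. `[O-:4][N+:1]#[C:2]C1CC1` is cyclopropanecarbonitrile oxide, with a positive formal charge on N1 and a negative one on O4. `C#COC` is methoxyacetylene, a terminal alkyne whose two ends carry different groups. The right side holds one molecule, `COc1cc(C2CC2)no1`, which is an isoxazole and carries no formal charges. Its five-membered ring contains one oxygen and one nitrogen, bonded to each other, and three carbons. The two substituents of this ring stand on the carbons next to the nitrogen and next to the oxygen, with one ring hydrogen on the carbon between them.

The level is B3LYP-D3(BJ)/def2-SVP in the gas phase, for geometries and harmonic frequencies too; in this class two molecules become one; both reaction energies are taken between the separate, relaxed molecules of the two sides, the reactant side's energy being taken off the product side's; 298.15 K, every species an ideal gas at 1 atm. The electronic reaction energy of this step, -91.3 kcal/mol, becomes -73.3 kcal/mol in free energy: the correction amounts to +18.0 kcal/mol. +14.6 kcal/mol is the entropy term by itself: two freely moving molecules have become one, which trades translation and rotation for vibration; the remaining +3.4 kcal/mol of the correction comes from zero-point energy and thermal enthalpy. Across all classes, over 22,021 computed steps in which two molecules become one (none larger than 28 non-hydrogen atoms), the correction has a median of +18.1 kcal/mol, and four in five lie between +16.1 kcal/mol and +19.7 kcal/mol; so a step of no known class is estimated by its electronic reaction energy plus 18.1 kcal/mol, with 2.0 kcal/mol as the margin. That count is mostly of cycloadditions, though, and a whole class of any kind can lie outside its margin, often at about 15 kcal/mol. Set apart as this class, 231 counted steps show a median correction of +18.6 kcal/mol, with +17.1 kcal/mol to +20.4 kcal/mol for four in five; this step lies inside that range. For a further step of the class: add 18.6 kcal/mol to its electronic reaction energy to obtain the one in free energy; margin 1.8 kcal/mol, as far as that range reaches from the median; the two margins come from how far the corrections scatter; the error of the level itself is in neither. For this step the coarser estimate is -73.2 kcal/mol, the computed value -73.3 kcal/mol: 0.1 kcal/mol away, inside the coarser rule's margin of 2.0 kcal/mol. The class's rule, worked likewise: -91.3 kcal/mol plus 18.6 kcal/mol gives -72.7 kcal/mol, 0.6 kcal/mol from the computed -73.3 kcal/mol, inside the class's margin of 1.8 kcal/mol; on this step the rule by the count of molecules is the closer of the two.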